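`CN(C)C(=O)[C:2]1=[CH:9][CH2:7]C[CH2:4]1`

H7-H4 forms, H7-C7 breaks and C4-H4 breaks in the reaction `CN(C)C(=O)[C:2]1=[CH:9][CH2:7]C[CH2:4]1>>CN(C)C(=O)[C:2]1=[CH:4]C[CH:7]=[CH:9]1.[H][H]`.

As drawn, from left to right, this step is a loss of dihydrogen from a five-membered ring (a 1,4-elimination across the ring).

What is the molecule on the left? It is a cyclopentene whose ring double bond joins C2 and C9, and C2 carries the dimethylamide group. C4 and C7 are ring methylene carbons with two hydrogens each; H4 is the named hydrogen on C4, and H7 the named hydrogen on C7.

What stands on the right? There are two molecules: a cyclopentadiene with the dimethylamide group on C2, and dihydrogen.

Which bonds are gone, and which is new? C4-H4 breaks and H7-C7 breaks, one bond at each of two different ring carbons. H7-H4 forms, and it is the whole of the second product.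

What becomes of the double bonds in the ring? C2-C4 rises to a double bond, C7-C9 rises to a double bond, and C9-C2 drops to a single bond. C4 and C7 each keep one hydrogen on the product side.

Where do the two reacting carbons stand relative to the amide? C4 is bonded directly to C2, the ring carbon that bears the group. C7 is two bonds from C2, by way of C9, which bears a hydrogen.

A reaction energy here is the product side's energy less the reactant side's, taken between the separate, relaxed molecules of the two sides; in this class one molecule becomes two; energies, geometries and harmonic frequencies alike come from B3LYP-D3(BJ)/def2-SVP, gas phase.

In electronic energy the reaction energy is 33.3 kcal/mol, with zero-point energy 24.4 kcal/mol: this step's correction comes to -8.9 kcal/mol.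

Every vibration keeps some energy even at absolute zero, its zero-point energy; where one molecule splits, some of its vibrations turn into translation and rotation of the two parts, which takes from the product side's zero-point energy.

Leaving the class aside and counting all 8,144 computed steps in which one molecule becomes two, none larger than 24 non-hydrogen atoms, -3.8 kcal/mol is the median correction, and from -5.0 kcal/mol to -2.4 kcal/mol lie four in five; without a class to go by, the estimate is the electronic reaction energy less 3.8 kcal/mol, give or take 1.4 kcal/mol.

The 210 steps counted for this class have their median correction at -7.7 kcal/mol, and four in five of the corrections lie between -8.9 kcal/mol and -7.6 kcal/mol; this step lies at the lower end of that range.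

The finer rule puts the reaction energy with zero-point energy of a further step of the class at its electronic reaction energy less 7.7 kcal/mol, margin 1.2 kcal/mol (how far that range reaches from its median); the margins told here describe the correction's spread, not the reaction energy's accuracy.

On this step the coarser rule gives 29.5 kcal/mol against 24.4 kcal/mol computed: 5.1 kcal/mol apart, outside the coarser rule's margin of 1.4 kcal/mol.

By the class's rule the estimate is 33.3 kcal/mol less 7.7 kcal/mol, or 25.6 kcal/mol: a gap of 1.2 kcal/mol to the computed 24.4 kcal/mol, inside that rule's margin of 1.2 kcal/mol; of the two the class's rule lands nearer.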